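Two amino groups on one carbon, a ketone next to that carbon and an aldehyde at the other end of the chain: these are the groups at the reacting atoms in `N[CH:1]([C:3](=O)C[CH:2]=[O:4])[NH2:7]>>[H]/[N:7]=[CH:1]/N.O=[C:3]1C[CH:2]1[OH:4]`. The steps classed with this one are steps that start from one molecule, taken from a public data set and computed anew; they share one pattern of bonds with it: a carbon-carbon bond forms, a hydrogen-oxygen bond forms, a carbon-carbon bond breaks, a hydrogen-nitrogen bond breaks, a carbon-nitrogen single bond becomes a double bond and a carbon-oxygen double bond becomes a single bond. The class takes in which changing bonds share an atom and leaves out all else in a structure; in size the members go up to 10 non-hydrogen atoms.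

What stands at each reacting atom in the reactant? C1 bears one hydrogen, the unlabelled amino nitrogen and N7, and it is joined to the ketone carbon C3. N7 carries H7 and one other hydrogen. C3 holds the ketone oxygen and a methylene group, and that methylene carbon is joined to C2. C2 is the aldehyde carbon, with its hydrogen and O4.

Which bonds change? C1-C3 breaks, which parts the amino-bearing carbon from the ketone carbon, and N7-H7 breaks. C3-C2 forms, and O4-H7 forms. C1-N7 rises to a double bond, and C2-O4 drops to a single bond.

Which atoms take part at the saddle point? There the reacting atoms C1, C3, C2, O4, H7 and N7 form a ring of six atoms.

What is new in the products? The step gives two molecules. In `[H]/[N:7]=[CH:1]/N`, formamidine, C1 now bears a double bond to N7. In `O=[C:3]1C[CH:2]1[OH:4]`, a cyclopropanone, a three-membered ring is new, closed by C3-C2, and C2 now bears a hydroxyl group made of O4 and the former H7.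

The two barriers are taken from the minimum at the reactant end of the path; one level serves throughout, B3LYP-D3(BJ)/def2-SVP, for geometries and harmonic frequencies too; free energies are for an ideal gas at 1 atm, 298.15 K; in this class one molecule passes through the saddle point.

Three terms lead from the electronic barrier to the free energy of activation: zero-point energy, thermal enthalpy, and minus the temperature times the entropy, each as a change.

In free energy the barrier of this step reads 54.4 kcal/mol, in electronic energy 56.5 kcal/mol: they differ by the correction, -2.1 kcal/mol.

-2.5 kcal/mol is the median correction over 53 of the class's steps, and -3.8 kcal/mol to -1.2 kcal/mol holds four in five of them; the step told here lies inside that range.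

A margin of 1.3 kcal/mol around the electronic barrier less 2.5 kcal/mol took in at least four in five of these steps: keep it for a further step.

Tried on this step: 56.5 kcal/mol with 2.5 kcal/mol taken off comes to 54.0 kcal/mol; the calculation gives 54.4 kcal/mol: 0.4 kcal/mol off, inside the margin. On the same geometries the more reliable ωB97M-V/def2-TZVP gives this step an electronic barrier of 64.5 kcal/mol.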